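Question: for the fragmentation `OC[CH2:4][C@H:3]1C[O:5]1>>C1[O+:5]=[C-:3]1.OC[CH3:4]`, describe how the molecule passes from reactant to products, where the transition state lies and how high the barrier is.

At the reactant end stands `OC[CH2:4][C@H:3]1C[O:5]1`. It holds a three-membered ring made of C3, O5 and one unlabelled methylene carbon. C3 carries the hydrogen H3 and the side chain, which is bonded to it at C4. C4 is bonded to one further methylene carbon, and that carbon bears a hydroxyl group. The products are `C1[O+:5]=[C-:3]1` and `OC[CH3:4]`. The small ring stays closed, and the side chain leaves as a molecule of its own that has taken H3 with it.

Three bonds change as drawn. C4-C3 breaks, which frees the chain from the ring. C3-H3 breaks, which takes the hydrogen from the ring carbon. C4-H3 forms, which gives the chain end its third hydrogen. The atoms C3, C4 and H3 make up a ring of three atoms at the transition state. In the product ring C3 is drawn with a negative formal charge and O5 with a positive one, and C3 has neither hydrogen nor chain left.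

What stays open is this. Where do the three atoms stand at the start of the stretch in which the bonds change, and what is the energy there? Where on that stretch does the transition state lie? How high is it? At which places does each of the three bonds reach the midpoint of its change? Where do the fragments stand at the end?

Two conventions come in ahead of the numbers. On energies, what follows is electronic energy at B3LYP-D3(BJ)/def2-SVP in the gas phase wherever nothing else is named, with each barrier counted from the minimum at the reactant end of the path. On bonding, by bond order is meant the Wiberg bond order in the IAO basis, by charge the IAO charge.

Look at the triangle of C3, C4 and H3 near the start of the stretch: the calculation gives that at 2% of the stretch of the path in which the bonds change the electronic energy at B3LYP-D3(BJ)/def2-SVP in the gas phase is 55.7 kcal/mol above the minimum at the reactant end of the path, with C4-H3 at 2.22 Å (bond order 0.00), C3-H3 at 1.09 Å (0.93), C4-C3 at 2.07 Å (0.85).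

The next thing to locate is the top of the path. According to the calculation, the transition state lies at 25% of the stretch of the path in which the bonds change, and judged by how far the bond changes have come, the transition state is early. Its height comes out as an 88.5 kcal/mol barrier in electronic energy above the minimum at the reactant end of the path at B3LYP-D3(BJ)/def2-SVP in the gas phase. On the same geometry the calculation gives a 93.7 kcal/mol barrier in electronic energy above the minimum at the reactant end of the path at ωB97M-V/def2-TZVP//B3LYP-D3(BJ)/def2-SVP in the gas phase.

Now the three bonds one by one, each with the place of its midpoint. For the bond that joins chain and ring, the calculation gives that C4-C3 reaches half of its change at 33% of the stretch of the path in which the bonds change. For the hydrogen on the ring carbon, C3-H3 reaches half of its change at 35% of that stretch. For the new bond at the chain end, C4-H3 reaches half of its change at 36% of that stretch. As for the form of the path as a whole, the calculation gives that the path has a single stage.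

What remains is the product end, where the thing to look at is the distance of the chain carbon and of H3 from C3: the calculation gives that at 99% of the stretch of the path in which the bonds change the electronic energy at B3LYP-D3(BJ)/def2-SVP in the gas phase is 62.2 kcal/mol above the minimum at the reactant end of the path, with C4-H3 at 1.10 Å (bond order 0.91), C3-H3 at 2.05 Å (0.05), C4-C3 at 3.00 Å (0.05).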